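Question: how does `C=CC(=O)N(O)C=O` come apart into `C=CC=O` and `O=C=NO`, where along the path does each bond change, and how high is the barrier?

Start with the labelled reactant, `C=[CH:7][C:1](=O)[N:9](O)[CH:4]=O`. The nitrogen N9 carries three groups: a hydroxyl group, the formyl carbon C4 with its oxygen and its hydrogen, and the carbonyl carbon C1. C1 is in turn joined to C7, the inner carbon of a vinyl group. The chain C7, C1, N9, C4 is thus open in the reactant, with C7 and C4 as its unbonded ends. In the products C4 sits on C7, giving the unsaturated aldehyde, and C1 stays with N9 alone among these atoms. So C4-C7 forms, C1-C7 breaks and N9-C4 breaks. The reacting atoms form a ring of four atoms at the transition state.

What would one expect from the structures alone? The forecaster reasoned that a formyl group hopping across so small a cyclic array should be costly to move. The forecaster pictured C7 as somewhat nucleophilic and C4 as the electrophilic partner, so the making of C4-C7 was expected to open the sequence. The forecaster thought that C1-C7 would give way only once the new carbon-carbon bond was in place. It reasoned that one transition state would be passed but that the path would show two phases, a bond-making one and then a fragmentation. The forecaster judged that the transition state should lie midway between the two ends.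

Now follow the computed path. Two conventions come before the numbers: what follows is electronic energy at B3LYP-D3(BJ)/def2-SVP in the gas phase wherever nothing else is named, with each barrier counted from the minimum at the reactant end of the path, and bond orders are Wiberg bond orders in the IAO basis.

The place to look in the middle of the stretch is the gap between C7 and C4, set beside the two bonds that have to go: at 50% of the stretch of the path in which the bonds change the electronic energy at B3LYP-D3(BJ)/def2-SVP in the gas phase is 62.6 kcal/mol above the minimum at the reactant end of the path, with C4-C7 at 1.88 Å (bond order 0.38), C1-C7 at 1.70 Å (0.71), N9-C4 at 1.49 Å (0.85). The position of the saddle point comes next: the transition state lies at 62% of the stretch of the path in which the bonds change. The blind forecast that the transition state would be central holds: judged by how far the bond changes have come, the transition state is central.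

At the top of the path the calculation finds a barrier in electronic energy above the minimum at the reactant end of the path at B3LYP-D3(BJ)/def2-SVP in the gas phase that comes to 72.3 kcal/mol. A single-point refinement on the same geometry yields a barrier in electronic energy above the minimum at the reactant end of the path at ωB97M-V/def2-TZVP//B3LYP-D3(BJ)/def2-SVP in the gas phase that comes to 74.6 kcal/mol. As to the height, the blind forecast of 52.0 kcal/mol for the barrier in electronic energy above the minimum at the reactant end of the path at B3LYP-D3(BJ)/def2-SVP in the gas phase came out 20.3 kcal/mol too low.

Beyond the saddle point the thing to watch is the separation of the two fragments, that is, the distances from C1 to C7 and from N9 to C4. The end of the stretch shows where they stand: at 100% of the stretch of the path in which the bonds change the electronic energy at B3LYP-D3(BJ)/def2-SVP in the gas phase is 36.3 kcal/mol above the minimum at the reactant end of the path, with C4-C7 at 1.49 Å (bond order 1.03), C1-C7 at 2.74 Å (0.01), N9-C4 at 2.22 Å (0.11).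

Do the bonds change in sequence? For the new bond and the bond from nitrogen to the formyl carbon the answer is clear: along the path N9-C4 lags behind C4-C7. For the two carbon-carbon bonds, the blind forecast that C4-C7 would change before C1-C7 along the path has the numbers leaning for it: the bond orders in the middle of the stretch put C4-C7 ahead, though the lead is not large enough on every measure for a firm call. Concerning the number of phases, the forecast that the path would run in two stages does not hold: along the path the bonds change in one stage.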